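Which bonds have to be made and which broken in `CC(C)C[C@:9]1(C)[CH:5]=[CH:3][C:8]1=O>>CC(C)C/[C:9](C)=[CH:5]\[CH:3]=[C:8]=O`? C8-C9 breaks. The drawn reactant is a ring of four carbon atoms, and this break opens it. C3-C5 drops to a single bond. C5-C9 rises to a double bond, and C8-C3 rises to a double bond. C9 carries a methyl group and an isobutyl group throughout, and C8 keeps its oxygen.

As drawn, from left to right, this step is an electrocyclic ring opening of a cyclobutenone to a vinylketene.

That leaves the cost of the step. How high is the barrier, counted from where, at which level and in which medium?

Take the height. Unless something else is named, an energy here is an electronic energy at ωB97M-V/def2-TZVP on geometries from B3LYP-D3(BJ)/def2-SVP in the gas phase, and a barrier is counted from the reactant at its lowest located minimum. For this step the calculation finds a barrier of 30.4 kcal/mol above the reactant at its lowest located minimum, in electronic energy at ωB97M-V/def2-TZVP//B3LYP-D3(BJ)/def2-SVP in the gas phase.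

From where else can the count begin? The minimum at the reactant end of the path is a starting point of its own. Counted from that point, the step has a barrier of 30.4 kcal/mol above the minimum at the reactant end of the path, in electronic energy at ωB97M-V/def2-TZVP//B3LYP-D3(BJ)/def2-SVP in the gas phase.

What do other levels give on the same geometries? With the saddle point and the minima on both sides kept as optimised at B3LYP-D3(BJ)/def2-SVP, the barrier in electronic energy above the reactant at its lowest located minimum in the gas phase comes to 26.8 kcal/mol at B3LYP-D3(BJ)/def2-SVP, 26.6 kcal/mol at B3LYP-D3(BJ)/6-31G(d), 27.9 kcal/mol at PBE0-D3(BJ)/def2-TZVP, 32.2 kcal/mol at ωB97X-D/def2-SVP and 30.4 kcal/mol at ωB97M-V/def2-TZVP.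

How far does each move from the level of the geometries? Set against B3LYP-D3(BJ)/def2-SVP, B3LYP-D3(BJ)/6-31G(d)//B3LYP-D3(BJ)/def2-SVP moves the barrier, counted from the reactant at its lowest located minimum, by 0.2 kcal/mol, which counts as about the same, both in electronic energy in the gas phase. Next, set against B3LYP-D3(BJ)/def2-SVP, PBE0-D3(BJ)/def2-TZVP//B3LYP-D3(BJ)/def2-SVP raises the barrier, counted from the reactant at its lowest located minimum, by 1.1 kcal/mol, both in electronic energy in the gas phase. Last among these, set against B3LYP-D3(BJ)/def2-SVP, ωB97X-D/def2-SVP//B3LYP-D3(BJ)/def2-SVP raises the barrier, counted from the reactant at its lowest located minimum, by 5.4 kcal/mol, both in electronic energy in the gas phase.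

And what happens to the count once a continuum surrounds the molecule? At B3LYP-D3(BJ)/def2-SVP, in electronic energy, a conductor-like polarizable continuum model of toluene in place of the gas phase moves the barrier, counted from the reactant at its lowest located minimum, by 0.8 kcal/mol, which counts as about the same. Turning to the second solvent, at B3LYP-D3(BJ)/def2-SVP, in electronic energy, a conductor-like polarizable continuum model of acetonitrile in place of the gas phase raises the barrier, counted from the reactant at its lowest located minimum, by 1.5 kcal/mol. With a further model of that solvent, at B3LYP-D3(BJ)/def2-SVP, in electronic energy, the SMD (solvation model based on density) continuum model of acetonitrile in place of the gas phase raises the barrier, counted from the reactant at its lowest located minimum, by 1.7 kcal/mol.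

Where does the step lead? It ends at `C/C(=C/C=C=O)CC(C)C`. The path has a -3.3 kcal/mol reaction energy between the minima at the two ends of the path, in electronic energy at ωB97M-V/def2-TZVP//B3LYP-D3(BJ)/def2-SVP in the gas phase. The same path shows a -7.4 kcal/mol reaction energy between the minima at the two ends of the path, in electronic energy at B3LYP-D3(BJ)/def2-SVP in the gas phase.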